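`C[N+:2]([B-:7](F)(F)[CH2:5][C:6](c1ccco1)=[CH2:1])=[CH2:3]`

C1-C3 has to form and C5-B7 has to break in `C[N+:2]([B-:7](F)(F)[CH2:5][C:6](c1ccco1)=[CH2:1])=[CH2:3]>>C[N:2]([B:7](F)F)[CH2:3][CH2:1][C:6](c1ccco1)=[CH2:5]`. The step drawn here, read from left to right, is a transfer of the allyl group from boron to the imine carbon within the adduct of an allylborane with an imine, over a ring of six, giving an aminoborane.

What else has to change in the drawing? C5 is bonded to B7, the formally negative boron with its two fluorines, and is joined to C6, which carries the furan ring. C1 is the methylene end of the double bond at C6. C3 is the methylene end of the double bond to N2, the formally positive nitrogen, and N2 is bonded to B7. On the way to the product, C1-C6 drops to a single bond, C6-C5 rises to a double bond and N2-C3 drops to a single bond.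

What form does the ring of six reacting atoms take? At the transition state it is a chair.

How long are the two key bonds there? The optimised structure has lengths of 2.14 Å for C1-C3 and 1.74 Å for C5-B7 at the transition state. Against that stand C5-B7 at 1.64 Å at the reactant end of the path and C1-C3 at 1.54 Å at the product end of the path.

Which motion carries the molecule across the saddle? The structure has a single imaginary frequency of 266i cm-1, and of the stretching of the two forming and breaking bonds in the imaginary mode, C1-C3 makes up 93%.

How far has each bond come? Bond orders are Wiberg bond orders in the IAO basis and charges are IAO charges, at B3LYP-D3(BJ)/def2-SVP. The saddle point carries a bond order of 0.40 for C1-C3 at the transition state and a bond order of 0.69 for C5-B7. In terms of progress, C1-C3 has made 38% of its change in bond order, and C5-B7 has made 19% of its change in bond order. Along the path C5-B7 lags behind C1-C3.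

Where between reactant and product does this point lie? The saddle point is early, and the path runs in one stage. The two forming and breaking bonds have made 29% of their change in bond order on average at the transition state.

How high is the climb? The setting, unless another is named: electronic energy, ωB97M-V/def2-TZVP//B3LYP-D3(BJ)/def2-SVP, the gas phase, with a barrier measured from the reactant at its lowest located minimum. The calculation gives a barrier of 7.0 kcal/mol at ωB97M-V/def2-TZVP//B3LYP-D3(BJ)/def2-SVP in the gas phase, in electronic energy, above the reactant at its lowest located minimum.

Where does the step end? It ends with a -24.0 kcal/mol reaction energy at ωB97M-V/def2-TZVP//B3LYP-D3(BJ)/def2-SVP in the gas phase, in electronic energy, between the reactant and the product, each at its lowest located minimum.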